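A: The groups first, in `Fc1ccccc1-c1cccc([C:3]2=[CH:4][C:2](=[O:8])[C:10](=[O:9])[O:5]2)c1>>Fc1ccccc1-c1cccc([C:3]([CH:4]=[C:2]=[O:8])=[O:5])c1.[C-:10]#[O+:9]`. The ring of the reactant has five atoms. O5 joins C3 to C10, and C3 is double-bonded to C4, which carries a hydrogen. C2 and C10 are neighbouring carbonyl carbons, bearing O8 and O9. On C3 sits an aryl group, and its second ring carries a fluorine.

B: Which bonds change in the drawing?

A: O5-C10 breaks and C10-C2 breaks. C2-C4 rises to a double bond, C4-C3 drops to a single bond, O5-C3 rises to a double bond, and C10-O9 rises to a triple bond. The step drawn here, read from left to right, is a loss of carbon monoxide from a furan-2,3-dione to an alpha-oxoketene.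

B: What would one expect from the structures alone?

A: The forecaster pictured a single concerted extrusion. It reasoned that the bond between the two carbonyl carbons should be weak. It also thought that the ring oxygen could donate into C10 during the departure. The forecaster concluded that breaking two sigma bonds in one step would outweigh that help. For the overall energy, the forecaster argued that the strong carbon monoxide bond and the conjugated product should offset the two lost sigma bonds. It expected the fragmentation to end mildly uphill in electronic energy.

B: How high is the barrier, then?

A: Energies are given in electronic energy at ωB97M-V/def2-TZVP//B3LYP-D3(BJ)/def2-SVP in the gas phase, unless something else is named, and a barrier is counted from the reactant at its lowest located minimum. The calculation gives a barrier of 28.2 kcal/mol in electronic energy above the reactant at its lowest located minimum at ωB97M-V/def2-TZVP//B3LYP-D3(BJ)/def2-SVP in the gas phase. The blind forecast of 32.0 kcal/mol for the barrier in electronic energy above the reactant at its lowest located minimum at ωB97M-V/def2-TZVP//B3LYP-D3(BJ)/def2-SVP in the gas phase was 3.8 kcal/mol too high.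

B: Where else can the count start?

A: The minimum at the reactant end of the path is a starting point of its own. From there the climb comes to a barrier of 28.2 kcal/mol in electronic energy above the minimum at the reactant end of the path at ωB97M-V/def2-TZVP//B3LYP-D3(BJ)/def2-SVP in the gas phase.

B: And other levels on these structures?

A: Keeping the structures of the saddle point and of the minima on both sides as B3LYP-D3(BJ)/def2-SVP gave them, the barrier in electronic energy above the reactant at its lowest located minimum in the gas phase is 28.5 kcal/mol at B3LYP-D3(BJ)/def2-SVP, 28.4 kcal/mol at M06-2X/6-311+G(d,p), 32.5 kcal/mol at PBE0-D3(BJ)/def2-TZVP, 30.1 kcal/mol at ωB97X-D/def2-TZVP and 28.2 kcal/mol at ωB97M-V/def2-TZVP.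

B: What are the shifts against the geometry's own level?

A: Going from B3LYP-D3(BJ)/def2-SVP to M06-2X/6-311+G(d,p)//B3LYP-D3(BJ)/def2-SVP, in electronic energy in the gas phase, moves the barrier, counted from the reactant at its lowest located minimum, by 0.0 kcal/mol, which counts as about the same. Next, going from B3LYP-D3(BJ)/def2-SVP to PBE0-D3(BJ)/def2-TZVP//B3LYP-D3(BJ)/def2-SVP, in electronic energy in the gas phase, raises the barrier, counted from the reactant at its lowest located minimum, by 4.1 kcal/mol. Lastly, going from B3LYP-D3(BJ)/def2-SVP to ωB97X-D/def2-TZVP//B3LYP-D3(BJ)/def2-SVP, in electronic energy in the gas phase, raises the barrier, counted from the reactant at its lowest located minimum, by 1.7 kcal/mol.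

B: Where does the step lead?

A: The path closes with a reaction energy of 12.5 kcal/mol in electronic energy between the minima at the two ends of the path at ωB97M-V/def2-TZVP//B3LYP-D3(BJ)/def2-SVP in the gas phase. The geometry's own level gives a reaction energy of 19.2 kcal/mol in electronic energy between the minima at the two ends of the path at B3LYP-D3(BJ)/def2-SVP in the gas phase. The fragments, once apart, show a reaction energy of 14.4 kcal/mol in electronic energy between the separate, relaxed molecules of the two sides at ωB97M-V/def2-TZVP//B3LYP-D3(BJ)/def2-SVP in the gas phase. The blind forecast of 7.0 kcal/mol for the reaction energy in electronic energy between the separate, relaxed molecules of the two sides at ωB97M-V/def2-TZVP//B3LYP-D3(BJ)/def2-SVP in the gas phase was 7.4 kcal/mol too low.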